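`C=[C:8](C)/[C:9](N)=[C:6](/N)[NH:4]N`

Three bonds have to be made or broken, N4-C8, C9-C8 and N4-C6, and C6-C9 changes its order: `C=[C:8](C)/[C:9](N)=[C:6](/N)[NH:4]N>>C=[C:8](C)[NH:4]N.N[C:9]#[C:6]N`. The bonds that change in this step: a carbon-nitrogen bond forms, a carbon-carbon bond breaks, a carbon-nitrogen bond breaks and a carbon-carbon double bond becomes a triple bond; the members of its class, steps that start from one molecule, drawn from a public data set and recomputed here, share this pattern. The class takes in which changing bonds share an atom and leaves out all else in a structure; in size the members go up to 10 non-hydrogen atoms.

The starting molecule is an open-chain diene with three nitrogen substituents. C8 carries a methyl group and a methylene end joined to it by a double bond, and a single bond ties C8 to C9. C9 bears an amino group and stands in a double bond to C6. C6 bears a second amino group and N4. N4 carries one hydrogen and is bonded to a terminal amino nitrogen, and these two nitrogens make up a hydrazine unit. The step takes N4 off C6 and puts it on C8: N4-C8 forms and N4-C6 breaks. C9-C8 breaks in the same step. At the saddle point the reacting atoms N4, C8, C9 and C6 form a ring of four atoms. Two molecules come out. One is a hydrazine in which N4 now bears C8, as part of an isopropenyl group. In the other, diaminoacetylene, C6-C9 rises to a triple bond, and C6 and C9 each bear one amino group.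

Counted from the minimum at the reactant end of the path: electronic energies, gas phase, geometries from B3LYP-D3(BJ)/def2-SVP throughout. The barrier of this step: 89.1 kcal/mol at M06-2X/def2-TZVP; 87.5 kcal/mol at ωB97M-V/def2-TZVP; the move, -1.6 kcal/mol. Over 56 steps of the class, computed alike, that change has a median of -1.4 kcal/mol; its middle eight tenths run from -2.4 kcal/mol to -0.4 kcal/mol: this step lies inside that span. What carries over to a next step computed alike is the barrier at M06-2X/def2-TZVP plus the class's median, with an allowance of 1.0 kcal/mol, as an estimate of the barrier at ωB97M-V/def2-TZVP: of the steps counted, eight of ten or more bear that out. This step's own barriers, 89.1 kcal/mol at M06-2X/def2-TZVP and 87.5 kcal/mol at ωB97M-V/def2-TZVP, differ by 1.6 kcal/mol; once the median is added the distance is 0.2 kcal/mol (the sum: 87.7 kcal/mol): within the allowance. The 56 steps counted include this step.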